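`O=[N+]([O-])c1cccc([C@H:6]2[CH:8]=[CH:2][CH2:5][S@@:9](=O)[O:3]2)c1>>O=[N+]([O-])c1cccc(/[CH:6]=[CH:8]/[CH:2]=[CH2:5])c1.O=[S:9]=[O:3]`

`O=[S@@:9]1[CH2:5][CH:2]=[CH:8][C@H:6](C2CCC2)[O:3]1>>O=[S:9]=[O:3].C1CC(/[CH:6]=[CH:8]/[CH:2]=[CH2:5])C1`

Each of the two reactions drawn here, read from left to right, is a retro-hetero-Diels-Alder loss of sulfur dioxide from a sultine to a diene.

The single change between the two structures is the group on C6: the 3-nitrophenyl member carries a benzene ring with a nitro group meta to the point of attachment, and the cyclobutyl member carries a saturated ring of four carbons, joined through one of them. Everything else in the two reactants is drawn alike. Each has a six-membered ring made up of C6, C8, C2, C5, S9 and O3, with a double bond between C8 and C2, a methylene group at C5, and a second oxygen doubly bonded to S9 outside the ring. Both C6 and S9 are stereocentres as drawn. In both reactions two bonds break, C5-S9 and C6-O3, and the ring opens into two molecules. C5-C2 rises to a double bond, C8-C6 rises to a double bond, and C2-C8 drops to a single bond. O3-S9 rises to a double bond. The changed group is attached directly to C6, an atom that loses its bond to O3, and none of the group's own bonds is among those that change. In the diene, C6, C8, C2 and C5 form a chain of four carbons, with C5 as a methylene end, the group on C6 and the C8-C6 double bond drawn trans. S9 leaves with O3 and its other oxygen as sulfur dioxide.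

No lower barrier is named where the two lie within 1.0 kcal/mol; the energies in both media rest on the geometries optimised in the gas phase; for either member a barrier is the height above the reactant at its lowest located minimum; the numbers compared are electronic energies at B3LYP-D3(BJ)/def2-SVP.

In the gas phase one finds a barrier of 17.2 kcal/mol for the 3-nitrophenyl member and of 19.1 kcal/mol for the cyclobutyl member; between the two lies a gap of 1.9 kcal/mol, the 3-nitrophenyl member being the lower.

The 3-nitrophenyl member comes to a barrier of 16.8 kcal/mol in a conductor-like polarizable continuum model of toluene, the cyclobutyl member to one of 18.7 kcal/mol: the two lie 1.9 kcal/mol apart, and the 3-nitrophenyl member has the lower barrier.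

The 3-nitrophenyl member's barrier moves by -0.4 kcal/mol from the gas phase to the conductor-like model of toluene, the cyclobutyl member's by -0.4 kcal/mol; the gap, the cyclobutyl member's barrier less the 3-nitrophenyl member's, stays at +1.9 kcal/mol: no move, to the tenth.

Among 240 counted pairs that 221 reactions of the class form, 0.3 kcal/mol is the median size of a barrier's move and 0.2 kcal/mol that of a gap's; eight of ten gaps move by 0.4 kcal/mol or less; of the 117 pairs whose gap is called in the gas phase, the order is kept in the conductor-like model of toluene by 112, turned round by none and too close to call for 5; this pair is among those counted.

If a further pair of this class is in question, what the gap is in the gas phase serves as the estimate in the conductor-like model of toluene, and 0.4 kcal/mol is what eight of ten keep within; against a gap's 0.2 kcal/mol, a barrier's own median move is 0.3 kcal/mol: more, but not twice as much; these numbers are on the change of medium alone, not on how true the continuum model is.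

Worked on this pair: a move of 0.0 kcal/mol, within the 0.4 kcal/mol that eight of ten keep; the pair's order holds: the 3-nitrophenyl member has the lower barrier in the gas phase and in the conductor-like model of toluene.

How often such an estimate holds was counted on some computed cases of the class; for further cases it may hold less often.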